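In the reactant `C[CH:1](O)[CH:3](N)[NH:7][CH3:9]`, C1 carries a methyl group and a hydroxyl group and is bonded to C3. C3 carries an amino group and the nitrogen N7, and N7 bears the methyl carbon C9, one of whose hydrogens is H9. The products are `N[CH-:3][NH+:7]=[CH2:9]` and `C[CH2:1]O`. Three bonds change as drawn: C3-C1 breaks, C9-H9 breaks, and C1-H9 forms. The drawn product fragment has a formal negative charge on C3 and a formal positive charge on N7, which is now doubly bonded to C9. The reacting atoms C1, C3, N7, C9 and H9 close a ring of five atoms at the transition state.

From the structures alone, a forecaster reasoned as follows. The forecaster argued that a ring of five atoms would be a poor arrangement for moving a hydrogen and that the charge-separated fragment should be costly, so the barrier was expected to be very high. The forecaster concluded that a step expected to run so strongly against the energy should have a late transition state. The forecaster thought that the hydroxyl group on C1 would support positive charge there as the carbon-carbon bond stretches, and, probably mistakenly, that the two nitrogens on C3 would support the negative charge (as lone-pair donors, they are better at supporting a positive one). The cleavage of C3-C1 was therefore expected to come before the loss of C9-H9, with H9 expected to move as a hydride to C1 only afterwards. The forecaster pictured the two events as well separated, so that the path would run in two stages through a single transition state.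

The path can now be followed from the reactant end. Two conventions are needed: by bond order is meant the Wiberg bond order in the IAO basis, and energies are given in electronic energy at B3LYP-D3(BJ)/def2-SVP in the gas phase, unless something else is named, and a barrier is counted from the minimum at the reactant end of the path. The thing to look at on the way up is the carbon-carbon distance beside the position of H9 between its two carbons: at 25% of the stretch of the path in which the bonds change the electronic energy at B3LYP-D3(BJ)/def2-SVP in the gas phase is 44.8 kcal/mol above the minimum at the reactant end of the path, with C1-H9 at 2.49 Å (bond order 0.01), C3-C1 at 2.17 Å (0.66), C9-H9 at 1.10 Å (0.94). What comes next is the top of the profile. The calculation gives the transition state comes at 75% of the stretch of the path in which the bonds change. On the position of the transition state: the blind forecast that the transition state would be late does not hold: judged by how far the bond changes have come, the transition state is central. The climb from the reactant minimum comes out as a barrier in electronic energy above the minimum at the reactant end of the path at B3LYP-D3(BJ)/def2-SVP in the gas phase that comes to 68.6 kcal/mol. A second level on the same geometries gives a barrier in electronic energy above the minimum at the reactant end of the path at ωB97M-V/def2-TZVP//B3LYP-D3(BJ)/def2-SVP in the gas phase that comes to 77.4 kcal/mol. On the height: the blind forecast of 65.0 kcal/mol for the barrier in electronic energy above the minimum at the reactant end of the path at B3LYP-D3(BJ)/def2-SVP in the gas phase came out 3.6 kcal/mol too low.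

Beyond the top, the question is where H9 has ended and what remains between C3 and C1. The calculation gives the following near the product end: at 99% of the stretch of the path in which the bonds change the electronic energy at B3LYP-D3(BJ)/def2-SVP in the gas phase is 51.7 kcal/mol above the minimum at the reactant end of the path, with C1-H9 at 1.11 Å (bond order 0.88), C3-C1 at 2.81 Å (0.02), C9-H9 at 1.99 Å (0.06).

How do the bond changes relate to one another on the way? For the two bonds to the hydrogen, along the path C1-H9 and C9-H9 change together. At the top of the profile itself, at the transition state, C9-H9 is less advanced than C3-C1. On the sequence of the carbon-carbon cleavage and the release of the hydrogen: the blind forecast that C3-C1 would change before C9-H9 along the path has the numbers leaning for it: they put C3-C1 ahead, though not by enough on every measure for a firm call. On the shape of the path: the forecast that the path would run in two stages does not hold: along the path the bonds change in one stage.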